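Bonds to make and break in `CO[C@@H:5]1[CH:8]=[C:6](C(C)C)[C:1]1=O>>CO/[CH:5]=[CH:8]\[C:6](C(C)C)=[C:1]=O`, by label: C1-C5 is the one bond that breaks, and no bond forms between atoms that were apart. The step drawn here, read from left to right, is an electrocyclic ring opening of a cyclobutenone to a vinylketene. The reactant is a four-membered ring of carbons, read round as C1, C5, C8, C6 and back to C1. C1 is the carbonyl carbon: it carries a double-bonded oxygen and has single bonds to C5 and C6. C5 is the one saturated ring carbon, and it bears a methoxy group and a hydrogen; it is also the stereocentre of the drawn reactant. C8 bears a hydrogen and has a double bond to C6. C6 bears the isopropyl group and no hydrogen. So the bond that breaks joins the carbonyl carbon to the carbon with the methoxy group. Three further bonds change order in the same step. C1-C6 rises to a double bond, C8-C5 rises to a double bond, and C6-C8 drops to a single bond. The product is an open chain with two new double bonds: a ketene unit, in which C1 bears its oxygen and is double-bonded to C6, and an alkene between C8 and C5. As drawn, the methoxy group on C5 and C6 on C8 stand on the same side of that alkene, and the stereocentre at C5 is gone. The geometries come from B3LYP-D3(BJ)/def2-SVP; the barriers, electronic energies in the gas phase, count from the reactant at its lowest located minimum. From B3LYP-D3(BJ)/def2-SVP to B3LYP-D3(BJ)/def2-TZVP this step's barrier goes from 34.0 kcal/mol to 33.6 kcal/mol: by -0.4 kcal/mol. Of its class 578 steps are computed alike: for them that move has a median of -1.3 kcal/mol, and eight of ten lie between -2.1 kcal/mol and -0.7 kcal/mol: this step lies over the upper end of that span. The barrier at B3LYP-D3(BJ)/def2-SVP with the class's median added came within 0.8 kcal/mol of the barrier at B3LYP-D3(BJ)/def2-TZVP in eight of ten or more of these steps: allow for as much on a next step of the class. Held against this step: the sum, 32.7 kcal/mol, lies 0.9 kcal/mol from the barrier at B3LYP-D3(BJ)/def2-TZVP, 33.6 kcal/mol: outside the allowance.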